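On the boron side of `C[BH-:8](C)[N+:4](c1cc(F)cc(F)c1)=[CH2:7]>>C[B:8](C)[N:4](c1cc(F)cc(F)c1)[CH3:7]`, B8 carries two methyl groups and the hydrogen H8 and is bonded to N4; on the nitrogen side, N4 carries a phenyl ring with fluorine at both meta positions and a double bond to C7, a methylene carbon bearing two hydrogens. As drawn, from left to right, this step is a hydride shift from boron to carbon in the Lewis adduct of a borane and an imine. The step starts from the Lewis adduct of the borane and the imine, and the B-N bond stays; the saddle point and the path are computed here for that adduct alone, in the gas phase. In the reactant, B8 has a formal negative charge and N4 has a formal positive charge. B8 and C7 are both bonded to N4, so H8 moves between two neighbours of the same nitrogen. H8 passes from B8 to C7: the B8-H8 bond breaks, the H8-C7 bond forms, and C7-N4 drops to a single bond. C7 ends as a methyl group on N4. The product carries no formal charges. B8 has three bonds in it, to its two methyl groups and to N4, and N4 has three bonds, to the ring, to B8 and to C7. All barriers rest on electronic energies from B3LYP-D3(BJ)/def2-SVP; a barrier is counted from the reactant at its lowest located minimum; no structure was relaxed in a solvent model: each such model acts on the gas-phase geometries as they are. For this step the calculation gives a barrier of 24.0 kcal/mol in the gas phase and of 25.1 kcal/mol in a conductor-like polarizable continuum model of toluene; that makes a shift of +1.1 kcal/mol. Taking the 108 counted steps of the class together, this change of medium moves the barrier by +1.4 kcal/mol in the median; +1.0 kcal/mol to +1.8 kcal/mol covers eight of ten steps; this step belongs to those counted and lies within that span. Should a further step of the class come up, add 1.4 kcal/mol to the value in the gas phase, and the result estimates that step's barrier in the conductor-like model of toluene; the margin on that is 0.4 kcal/mol, the span's greatest distance from the median; the margin speaks of the shift alone and leaves open whether the continuum model is right. Taking this step as the case, 24.0 kcal/mol plus 1.4 kcal/mol is 25.4 kcal/mol, and the calculation in the conductor-like model of toluene has 25.1 kcal/mol, a distance of 0.3 kcal/mol, inside the margin; the barrier in the gas phase, left as it is, lies 1.1 kcal/mol from the value computed in the conductor-like model of toluene.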